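`C[Si:8](C)(C)[C@@H:9]1[CH:3]=[CH:7][CH:2]=[C:6]1F>>C[Si:8](C)(C)[C:6]1(F)[CH:9]=[CH:3][CH:7]=[CH:2]1`

`C[Si:8](C)(C)[C@@H:9]1[CH:3]=[CH:7][CH:2]=[C:6]1c1ccco1>>C[Si:8](C)(C)[C:6]1(c2ccco2)[CH:9]=[CH:3][CH:7]=[CH:2]1`

The two reactions shown share their class: either one, taken from left to right as drawn, is a [1,5]-sigmatropic shift of a silyl group around a cyclopentadiene ring.

One group differs between the two structures: the group on C6 is a fluorine atom in the fluoro member and a 2-furyl ring in the 2-furyl member. On the left-hand side of each reaction stands a cyclopentadiene ring whose saturated carbon, C9, carries a hydrogen and, through Si8, the trimethylsilyl group. On the right-hand side stands the same ring with Si8 on C6; here C6 is the saturated ring carbon and carries both the silyl group and the varied group, and C9 is a double-bonded carbon with its hydrogen. For both members the bond changes are the same. Si8-C6 is the new bond on the right-hand side, and Si8-C9 is lost. C9-C3 and C2-C7 each rise to a double bond, while C6-C2 and C7-C3 each drop to a single bond. On the left-hand side the varied group sits on C6, a double-bonded carbon next to C9 and itself an atom whose bonds change. On the right-hand side the varied group shares C6 with Si8.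

Lower means further towards the negative; at 1.0 kcal/mol or less apart, two reaction energies are too close to call; only the kind of energy changes; level and medium stay B3LYP-D3(BJ)/def2-SVP and the gas phase; either member's reaction energy is a difference between the reactant and the product, each at its lowest located minimum: right-hand side less left-hand side; the structures of reactants and products were optimised once, at B3LYP-D3(BJ)/def2-SVP, and their harmonic frequencies come from that level too; in the free energies the temperature is 298.15 K and each molecule is an ideal gas at 1 atm.

The reaction energies in electronic energy are 8.9 kcal/mol (the fluoro member) and 7.5 kcal/mol (the 2-furyl member); the two differ by 1.4 kcal/mol, with the 2-furyl member the lower.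

In free energy the fluoro member shows a reaction energy of 8.6 kcal/mol, the 2-furyl member one of 7.8 kcal/mol: a difference of 0.8 kcal/mol, too close to call.

The 2-furyl member's reaction energy less the fluoro member's equals the energy of an exchange on paper, in which the 2-furyl member's reaction runs forwards and the fluoro member's backwards.

The step from electronic energy to free energy changes the reaction energy of the fluoro member by -0.3 kcal/mol and that of the 2-furyl member by +0.3 kcal/mol; the difference reads -1.4 kcal/mol in electronic energy and -0.8 kcal/mol in free energy and so changes by 0.6 kcal/mol.

For 127 pairs from 106 reactions of the class, the median shift of a reaction energy is 0.3 kcal/mol in size, the median change of a difference 0.4 kcal/mol; eight in ten differences change by 0.7 kcal/mol or less; a lower member is named in electronic energy in 108 pairs; in free energy that member stays lower in 98, gives way in none, and the call is too close in 10; that count includes this pair.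

For one more pair from the class, take the difference as it stands in electronic energy and use that value in free energy: eight pairs out of ten stay within 0.7 kcal/mol; of the 108 ranked pairs the ranking survives in 98; in this class one reaction energy alone shifts no more than a difference changes: 0.3 kcal/mol against 0.4 kcal/mol in the median; whether the harmonic treatment is right in itself, these counts do not say.

Carried over unchanged, this pair's difference would be off by 0.6 kcal/mol, within the 0.7 kcal/mol allowed; the 2-furyl member lies lower in electronic energy, while in free energy no lower member can be named.

How often such an estimate holds was counted on some computed cases of the class; for further cases it may hold less often.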